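`c1coc(-[c:6]2[n:11][n:5][cH:4][n:9][n:8]2)n1.[CH:7]#[CH:2]>>c1coc([C@@:6]23[N:11]=[N:5][C@@H:4]([N:9]=[N:8]2)[CH:7]=[CH:2]3)n1`

`C1CC1[c:6]1[n:11][n:5][cH:4][n:9][n:8]1.[CH:7]#[CH:2]>>C1CC1[C@@:6]12[N:11]=[N:5][C@@H:4]([N:9]=[N:8]1)[CH:7]=[CH:2]2`

The two reactions shown share their class: either one, taken from left to right as drawn, is a Diels-Alder reaction of an azine with an alkyne.

The single change between the two structures is the group on C6: oxazol-2-yl in the oxazol-2-yl member, cyclopropyl in the cyclopropyl member. On the left-hand side of each reaction stand two separate molecules: a six-membered ring of four nitrogens and two carbons, running C6, N11, N5, C4, N9, N8, and the alkyne, with C7 triple-bonded to C2. On the right-hand side stands one molecule, a bicycle with C6 and C4 as bridgeheads, joined by three bridges of two atoms each: N11 and N5, N8 and N9, C2 and C7. Two bonds form, C4-C7 and C6-C2, and no link between atoms is gone. On the right-hand side, C4-N9, C4-N5, N8-C6 and N11-C6 are single bonds, N9-N8 and N5-N11 are double bonds, and C7-C2 is a double bond. In both members the changed group sits directly on C6, an atom whose bonds change: on the left-hand side on a ring carbon between two nitrogens, on the right-hand side on a bridgehead that also carries the new C6-C2 bond. The other bridgehead, C4, carries hydrogen.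

Reaction energies are ranked with their signs, the more negative being the lower, and not ranked at 1.0 kcal/mol or less apart; only the kind of energy changes; level and medium stay B3LYP-D3(BJ)/def2-SVP and the gas phase; structures are not part of the comparison: reactants and products are those of B3LYP-D3(BJ)/def2-SVP, and so are the harmonic frequencies; right-hand side less left-hand side, taken between the separate, relaxed molecules of the two sides: that is either member's reaction energy; in the zero-point-corrected energy each molecule's electronic energy is raised by the zero-point energy of its harmonic vibrations.

Taken in electronic energy, the reaction energy is -43.2 kcal/mol in the oxazol-2-yl member's case and -38.8 kcal/mol in the cyclopropyl member's; the two differ by 4.4 kcal/mol, with the oxazol-2-yl member the lower.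

The oxazol-2-yl member's reaction energy in the zero-point-corrected energy amounts to -39.4 kcal/mol, the cyclopropyl member's to -35.0 kcal/mol, so that the oxazol-2-yl member lies 4.4 kcal/mol lower.

The difference, the cyclopropyl member's reaction energy less the oxazol-2-yl member's, is what a formal exchange would cost or give: the cyclopropyl member's reaction forwards together with the oxazol-2-yl member's backwards.

The shifts from electronic energy to the zero-point-corrected energy are +3.8 kcal/mol (the oxazol-2-yl member) and +3.8 kcal/mol (the cyclopropyl member): the difference stays at +4.4 kcal/mol, the same to the tenth.

In this class, where 100 pairs of 84 reactions are counted, one reaction energy shifts by 3.5 kcal/mol and a pair's difference by 0.3 kcal/mol (median sizes); in eight pairs out of ten the difference changes by 0.5 kcal/mol at most; ranking is possible in electronic energy for 82 pairs: in the zero-point-corrected energy the ranking comes out the same in 75, opposite in none, too close to call in 7; the pairs counted for the class include this pair.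

If a further pair from the class is to be judged, estimate the difference in the zero-point-corrected energy by the one in electronic energy; eight times out of ten the two lie within 0.5 kcal/mol; in 75 of the 82 ranked pairs the lower member stays the same; one reaction energy alone shifts by 3.5 kcal/mol in the median, at least double the 0.3 kcal/mol of a difference; whether the harmonic treatment is right in itself, these counts do not say.

In this pair the difference is the same to the tenth at both settings, within the rule's 0.5 kcal/mol; the oxazol-2-yl member stays the lower member, in electronic energy and in the zero-point-corrected energy.

How often such an estimate holds was counted on some computed cases of the class; for further cases it may hold less often.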